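The question: for the step `N#CC[C:4]#[C:8][CH2:9][S:6][CH:5]=[CH2:3]>>N#CC[C:4]([CH2:3][CH:5]=[S:6])=[C:8]=[CH2:9]`, how high is the barrier, how long are the two changing bonds at the transition state, and what does that transition state look like?

The forecaster could see the structures, the bonds that change, the level, the medium and this question; it could see no number of the calculation.

The step drawn here, read from left to right, is a propargyl Claisen-type [3,3]-sigmatropic rearrangement to an allene.

In the reactant, C3 and C5 make up a vinyl group on S6, and S6 is joined to the methylene carbon C9. C9 is joined to C8 of the triple bond C8-C4, and C4 carries the cyanomethyl group. In the same step C3-C4 forms and S6-C9 breaks. C5-S6 rises to a double bond, C3-C5 drops to a single bond, C9-C8 rises to a double bond, and C8-C4 goes from triple to double, so C4, C8 and C9 make up the allene. At the transition state the reacting atoms C3, C5, S6, C9, C8 and C4 form a ring of six atoms.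

The forecaster reasoned that sulfur would be the key to this step. The forecaster thought the carbon-sulfur bond long and weak. It reasoned that the diffuse orbitals of sulfur would keep bonding at long distances. S6-C9 should therefore be stretched far at the transition state and still keep useful overlap. C3-C4 was expected to lie at a typical pericyclic distance, a little long because the linear alkyne carbon would be reluctant to bend. The forecaster judged that the weak carbon-sulfur bond would lower the cost of cleavage and that the product would be only modestly stabilised. The forecaster concluded that the transition state should be central. A soft heteroatom was expected to demand somewhat less than in the oxygen analogues. The forecaster reasoned that a small entropic penalty for ordering the flexible chain should be added to that.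

Now the saddle point itself, which has a single imaginary frequency of 434i cm-1. C3-C4 makes up 75% of the stretching of the two forming and breaking bonds in the imaginary mode, and S6-C9 makes up 25% of the stretching of the two forming and breaking bonds in the imaginary mode.

The new bond comes first. The optimised structure gives a C3-C4 distance of 1.52 Å at the product end of the path, and the saddle point gives a C3-C4 distance of 2.09 Å at the transition state. The forecast of 2.25 Å for C3-C4 is 0.16 Å longer than the calculated value.

The bond to sulfur starts from an S6-C9 distance of 1.84 Å at the reactant end of the path and stands at an S6-C9 distance of 2.25 Å at the transition state. The forecast of 2.40 Å for S6-C9 is 0.15 Å longer than the calculated value and counts as a hit.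

Next comes the look of the transition state, and for it bond orders are Wiberg bond orders in the IAO basis and charges are IAO charges, at B3LYP-D3(BJ)/def2-SVP. The two main bonds carry a bond order of 0.40 for C3-C4 at the transition state and a bond order of 0.51 for S6-C9. In the vinyl part the saddle point has a bond order of 1.39 for C5-S6 and a bond order of 1.51 for C3-C5. In the alkyne part it has a bond order of 1.44 for C9-C8 and a bond order of 2.32 for C8-C4. The atoms of the breaking bond show these charges: S6 has a charge of 0.17 e on S6 at the reactant end of the path and a charge of 0.01 e on S6 at the transition state, and C9 has a charge of -0.33 e on C9 at the reactant end of the path and a charge of -0.28 e on C9 at the transition state. At the new bond, C3 has a charge of -0.30 e on C3 at the reactant end of the path and a charge of -0.25 e on C3 at the transition state. Its partner C4 has a charge of -0.05 e on C4 at the reactant end of the path and a charge of -0.03 e on C4 at the transition state.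

C3-C4 stands at 40% of its change in bond order, and S6-C9 stands at 47% of its change in bond order. The two forming and breaking bonds have made 44% of their change in bond order on average. For this pair of bonds the calculation has a synchronicity of 0.92 at the transition state. Along the path the bonds change in one stage. The blind forecast that the transition state would be central holds: this is a central transition state.

That leaves the energies. Energies are given in free energy (harmonic, 1 atm) at ωB97M-V/def2-TZVP//B3LYP-D3(BJ)/def2-SVP in the gas phase and a barrier is counted from the reactant at its lowest located minimum, unless something else is named. The overall step comes out with a -4.9 kcal/mol reaction energy between the reactant and the product, each at its lowest located minimum, in free energy (harmonic, 1 atm) at ωB97M-V/def2-TZVP//B3LYP-D3(BJ)/def2-SVP in the gas phase.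

Going from the gas phase to the SMD (solvation model based on density) continuum model of acetonitrile at B3LYP-D3(BJ)/def2-SVP, in electronic energy, moves the barrier, counted from the reactant at its lowest located minimum, by 0.2 kcal/mol: the two values count as about the same. Going from the gas phase to the SMD (solvation model based on density) continuum model of toluene at B3LYP-D3(BJ)/def2-SVP, in electronic energy, moves the barrier, counted from the reactant at its lowest located minimum, by 0.2 kcal/mol: the two values count as about the same.

Across the functionals, the barrier in free energy (harmonic, 1 atm) above the reactant at its lowest located minimum in the gas phase, always with the saddle point and the minima on both sides as optimised at B3LYP-D3(BJ)/def2-SVP, comes to 22.5 kcal/mol at B3LYP-D3(BJ)/def2-SVP, 23.3 kcal/mol at B3LYP-D3(BJ)/def2-TZVP, 24.2 kcal/mol at PBE0-D3(BJ)/def2-TZVP, 28.0 kcal/mol at ωB97X-D/def2-SVP and 28.6 kcal/mol at ωB97M-V/def2-TZVP. The blind forecast of 29.0 kcal/mol for the barrier in free energy (harmonic, 1 atm) above the reactant at its lowest located minimum at ωB97M-V/def2-TZVP//B3LYP-D3(BJ)/def2-SVP in the gas phase lies 0.4 kcal/mol over the calculated value and counts as a hit.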